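The drawn structures already say which groups sit on the reacting atoms. Partner A is `[O-:3][N+:5]#[C:9]Br`, which bears O3, N5 and C9, and partner B is `C[C:8]1=[CH:4]C1`, which bears C4 and C8. In `Br[C:9]#[N+:5][O-:3]` the bromine is attached to C9, N5 lies in the middle of the three-atom chain with a formal positive charge, and O3 at the other end has a formal negative charge. In `C[C:8]1=[CH:4]C1` the methyl group is attached to C8, C4 has one hydrogen, and both belong to a three-membered ring whose remaining member is a methylene group. The product `C[C@:8]12C[C@H:4]1[C:9](Br)=[N:5][O:3]2` requires that C9-C4 forms and that O3-C8 forms, so a five-membered ring is fused onto the three-membered one.

The forecaster reasoned that rehybridisation of the two alkene carbons would release energy stored in the small ring, so that the barrier should come out below that of an ordinary alkene. It reasoned that bromine would make the dipole carbon electrophilic and a good match for the methyl-substituted alkene. For the geometry, the forecaster thought that C9 would be the better orbital partner for the unsubstituted methine C4. The methyl group on C8 was expected to resist the approach of O3 and to let C8 bear partial positive character. The forecaster concluded that the carbon-carbon contact should be the tighter of the two and further along in bond order.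

At the optimised saddle point the reacting atoms form a ring of five atoms, with 2.34 Å for C9-C4 and 2.53 Å for O3-C8 at the transition state. On the carbon-carbon contact, the forecast of 2.20 Å for C9-C4 was 0.14 Å too short, which counts as a hit. The forecast of 2.40 Å for O3-C8 was 0.13 Å too short, which counts as a hit. How far has each bond come? As a convention, bond orders are Wiberg bond orders in the IAO basis and charges are IAO charges, at B3LYP-D3(BJ)/def2-SVP. C9-C4 stands at 19% of its change in bond order at the transition state, and O3-C8 stands at 14% of its change in bond order. Regarding the ranking of the two bonds, the blind forecast that C9-C4 would be further along than O3-C8 at the transition state stays open: the calculation does not settle it. As to where the saddle point lies between the two ends, this is an early transition state.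

How high is the climb? For the energies, what follows is electronic energy at ωB97M-V/def2-TZVP on geometries from B3LYP-D3(BJ)/def2-SVP in the gas phase wherever nothing else is named, with each barrier counted from the complex of the two partners. The calculation finds a barrier of 11.4 kcal/mol in electronic energy above the complex of the two partners at ωB97M-V/def2-TZVP//B3LYP-D3(BJ)/def2-SVP in the gas phase. Against that figure, the blind forecast of 7.5 kcal/mol for the barrier in electronic energy above the complex of the two partners at ωB97M-V/def2-TZVP//B3LYP-D3(BJ)/def2-SVP in the gas phase was 3.9 kcal/mol too low. The step ends with a reaction energy of -79.3 kcal/mol in electronic energy between the minima at the two ends of the path at ωB97M-V/def2-TZVP//B3LYP-D3(BJ)/def2-SVP in the gas phase.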